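`C[c:9]1[c:5](N)[n:6]o[c:2]1N`

A: Start with the smallest ring that the new bond closes. It has three atoms: C2, N6 and the oxygen that already joins them. The reactant is `Cc1c(N)noc1N`, with labels `C[c:9]1[c:5](N)[n:6]o[c:2]1N`.

B: A five-membered ring, then. Walk me round it.

A: Oxygen is bonded to C2 and to N6. N6 is bonded to C5, C5 to C9, and C9 back to C2. C2 and C5 each carry an amino group, and C9 carries the methyl group.

B: And the product?

A: It is `CC1=C(N)N2OC12N`, with labels `C[C:9]1=[C:5](N)[N:6]2O[C:2]21N`. The new bond C2-N6 forms across the five-membered ring. That closes the three-membered ring with oxygen, and on the other side a four-membered ring of C2, N6, C5 and C9.

B: So the product is bicyclic, and C2-N6 is the shared bond. What about the other ring bonds?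

A: In the product C2-C9 drops to a single bond. C5-C9 rises to a double bond. C5-N6 drops to a single bond. The bonds to oxygen remain in both drawings.

B: No bond breaks as drawn, then. One forms and three change their order. What do we ask of the path?

A: Three things. How high is the climb? Where on the path does the transition state lie? How long is C2-N6 there, and what is its bond order?

B: Conventions before anything else, please.

A: For bond orders, the charges are IAO charges and the bond orders are of Wiberg's kind, in the IAO basis. For energies, energies are given in electronic energy at B3LYP-D3(BJ)/def2-SVP in the gas phase, unless something else is named, and a barrier is counted from the minimum at the reactant end of the path.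

B: Does the path hold a stop between the two structures?

A: According to the calculation, the path runs in one stage.

B: Then go to the top. The thing to look at is the distance across the ring, from C2 to N6.

A: The calculation finds that 40% into the stretch of the path in which the bonds change, the electronic energy at B3LYP-D3(BJ)/def2-SVP in the gas phase stands at 74.7 kcal/mol above the minimum at the reactant end of the path; C2-N6 is 1.79 Å long (bond order 0.44).

B: Is that point the saddle itself?

A: By the calculation, the transition state comes at 40% of the stretch of the path in which the bonds change. As a verdict on its position, judged by how far the bond changes have come, the transition state is central.

B: Where does the new bond pass the middle of its own change?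

A: The calculation finds that C2-N6 reaches half of its change at 45% of the stretch of the path in which the bonds change.

B: Now go on toward the bicyclic end. I want the same distance again, and the energy that goes with it.

A: There the calculation gives that 74% into the stretch of the path in which the bonds change, the electronic energy at B3LYP-D3(BJ)/def2-SVP in the gas phase stands at 71.5 kcal/mol above the minimum at the reactant end of the path; C2-N6 is 1.62 Å long (bond order 0.69).

B: That leaves the climb as a single figure, and I want a second method beside it on the same geometry.

A: For the path itself the calculation yields a barrier in electronic energy above the minimum at the reactant end of the path at B3LYP-D3(BJ)/def2-SVP in the gas phase that comes to 74.7 kcal/mol. The single-point check gives a barrier in electronic energy above the minimum at the reactant end of the path at ωB97M-V/def2-TZVP//B3LYP-D3(BJ)/def2-SVP in the gas phase that comes to 72.2 kcal/mol.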